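Student: when someone quotes the barrier of this cycloaddition, which number do they mean?

Tutor: Start with what is drawn. In `C/[N+:3]([CH2-:2])=[CH:1]/C#N` the three reacting atoms are C2, N3 and C1. C2 is a bare methylene end with the formal negative charge, N3 bears a methyl group and the formal positive charge, and C1 bears a cyano group. In `CC(=O)O[CH:7]=[CH2:4]` C7 carries the acetoxy group through its oxygen, and C4 is a terminal methylene. C1-C7 forms and C2-C4 forms, so a ring closes, and the product `CC(=O)O[C@@H]1CCN(C)[C@@H]1C#N` is a five-membered ring with the cyano and acetoxy groups on neighbouring carbons. The transition state is the exo one.

The forecaster reasoned that the cyano group would pull density out of the ylide and dull its nucleophilicity. It thought the oxygen substituent should make the alkene a mediocre partner for it, so the barrier should lie in the middle range for cycloadditions of this kind. For the reaction energy, the forecaster argued that turning a charge-separated ylide into a neutral saturated ring with two new sigma bonds should release much energy, and that lost cyano conjugation would temper this slightly.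

Before any value, the convention: unless something else is named, an energy here is an electronic energy at ωB97M-V/def2-TZVP on geometries from B3LYP-D3(BJ)/def2-SVP in the gas phase, and a barrier is counted from the separated molecules. For this saddle point the calculation finds a barrier in electronic energy above the separated molecules at ωB97M-V/def2-TZVP//B3LYP-D3(BJ)/def2-SVP in the gas phase that comes to 0.5 kcal/mol. On the height of the climb, the blind forecast of 15.0 kcal/mol for the barrier in electronic energy above the separated molecules at ωB97M-V/def2-TZVP//B3LYP-D3(BJ)/def2-SVP in the gas phase was 14.5 kcal/mol too high. The two sides are separated by a reaction energy of -65.4 kcal/mol in electronic energy between the separate, relaxed molecules of the two sides at ωB97M-V/def2-TZVP//B3LYP-D3(BJ)/def2-SVP in the gas phase. The blind forecast of -44.0 kcal/mol for the reaction energy in electronic energy between the separate, relaxed molecules of the two sides at ωB97M-V/def2-TZVP//B3LYP-D3(BJ)/def2-SVP in the gas phase was 21.4 kcal/mol too high.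

Now change the kind of energy, step by step. With vibrations at rest included, going from electronic energy to electronic energy with zero-point energy at B3LYP-D3(BJ)/def2-SVP in the gas phase raises the barrier, counted from the separated molecules, by 1.8 kcal/mol. Next, going from electronic energy to enthalpy at B3LYP-D3(BJ)/def2-SVP in the gas phase moves the barrier, counted from the separated molecules, by 0.9 kcal/mol, which counts as about the same. The free energy of activation is the difference in free energy between the saddle point and the starting molecules, with thermal and entropy terms included at a chosen temperature and standard state. Here going from electronic energy to free energy (harmonic, 1 atm) at B3LYP-D3(BJ)/def2-SVP in the gas phase raises the barrier, counted from the separated molecules, by 16.2 kcal/mol. Treating the soft vibrations separately, the computed result is a barrier in free energy (low modes after Grimme, 1 atm) above the separated molecules at ωB97M-V/def2-TZVP//B3LYP-D3(BJ)/def2-SVP in the gas phase that comes to 16.5 kcal/mol. The other standard state brings a barrier in free energy (low modes after Grimme, 1 M) above the separated molecules at ωB97M-V/def2-TZVP//B3LYP-D3(BJ)/def2-SVP in the gas phase that comes to 14.6 kcal/mol.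

Keep the geometries and change the method: the barrier in electronic energy above the separated molecules in the gas phase, always with the saddle point and the minima on both sides as optimised at B3LYP-D3(BJ)/def2-SVP, comes to -3.9 kcal/mol at B3LYP-D3(BJ)/def2-SVP, -1.7 kcal/mol at PBE0-D3(BJ)/def2-TZVP, -1.3 kcal/mol at ωB97X-D/def2-SVP and 0.5 kcal/mol at ωB97M-V/def2-TZVP. Against the level of the geometries, in electronic energy in the gas phase, the change from B3LYP-D3(BJ)/def2-SVP to PBE0-D3(BJ)/def2-TZVP//B3LYP-D3(BJ)/def2-SVP raises the barrier, counted from the separated molecules, by 2.2 kcal/mol. Likewise, in electronic energy in the gas phase, the change from B3LYP-D3(BJ)/def2-SVP to ωB97X-D/def2-SVP//B3LYP-D3(BJ)/def2-SVP raises the barrier, counted from the separated molecules, by 2.6 kcal/mol. Then the surroundings: going from the gas phase to a conductor-like polarizable continuum model of toluene at B3LYP-D3(BJ)/def2-SVP, in electronic energy, raises the barrier, counted from the separated molecules, by 1.6 kcal/mol. Finally, going from the gas phase to a conductor-like polarizable continuum model of acetonitrile at B3LYP-D3(BJ)/def2-SVP, in electronic energy, raises the barrier, counted from the separated molecules, by 3.0 kcal/mol.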